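`C[CH2:9][S:5][S@@:3](C)=[O:1]`

Take H9-O1, H9-C9 and S5-S3 in `C[CH2:9][S:5][S@@:3](C)=[O:1]>>C[CH:9]=[S:5].C[S:3][OH:1]`: which of these bonds has to be made, and which broken? As drawn, from left to right, this step is a syn elimination of a thiosulfinate over five centres, giving a thiocarbonyl compound and a sulfenic acid. H9-O1 is the bond you make; H9-C9 and S5-S3 are the two you break. What are you starting from? In `C[CH2:9][S:5][S@@:3](C)=[O:1]`, S5 carries an ethyl group through its methylene carbon C9, and C9 holds H9. S5 is bonded to S3, and S3 bears a methyl group and the doubly bonded O1; as drawn, S3 is also a stereocentre. At the saddle point the reacting atoms H9, O1, S3, S5 and C9 form a ring of five atoms. What do you get? In `C[CH:9]=[S:5]`, C9-S5 rises to a double bond, and C9 now bears one hydrogen. In `C[S:3][OH:1]`, S3-O1 drops to a single bond, and O1 now bears the former H9. Both barriers count from the reactant at its lowest located minimum, at B3LYP-D3(BJ)/def2-SVP, with geometries and harmonic frequencies of that level, as an ideal gas at 298.15 K and 1 atm; in this class one molecule passes through the saddle point. To the electronic barrier are added the changes in zero-point energy and thermal enthalpy and the entropy term, which is minus the temperature times the change in entropy. In electronic energy the barrier is 16.6 kcal/mol, in free energy 13.3 kcal/mol: this step's correction comes to -3.3 kcal/mol. 32 of this class's steps give a median correction of -3.3 kcal/mol; their middle four fifths span -3.8 kcal/mol to -2.8 kcal/mol; the step told here lies inside that range. Taking 3.3 kcal/mol off the electronic barrier of each of these steps gave the one in free energy to within 0.5 kcal/mol in at least four cases in five: the margin to keep. 16.6 kcal/mol less 3.3 kcal/mol leaves 13.3 kcal/mol; computed: 13.3 kcal/mol; the gap, 0.0 kcal/mol, lies inside the margin. A basis as small as def2-SVP describes oxidised sulfur poorly. With the geometries unchanged, a better level, ωB97M-V/def2-TZVP, gives this step an electronic barrier of 27.9 kcal/mol.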